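Next to the metal we find the groups we care about first, and we put the whole step on the board to read them: `CC(=O)CC[C@]1([C:3](C)=[O:2])C(=O)O[C@@H](OC(C)=O)[C@H]1C.[IrH+:7]<-1<-2<-3<-4<-5(<-[c-]6(C)[c]1([c]4([c]2(C)[c]63C)C)C)[N:6](CC[NH2:1]5)S(C)(=O)=O>>CC(=O)CC[C@]1([C@@H:3](C)[OH:2])C(=O)O[C@@H](OC(C)=O)[C@H]1C.[Ir+:7]<-1<-2<-3<-45(<-[c]6(C)[c]4(C)[c]1([c-]2([c]63C)C)C)[N:6](CC[NH:1]5)S(C)(=O)=O`. The ligands of Ir7 at the start include pentamethylcyclopentadienyl and a mesylated ethylenediamine. Both energies and geometries were taken from OrbMol v2 (a neural network potential). Ir7 also carries H7, while N6 and N1 are joined by a bridge of carbons that closes a ring with the metal, and N1 holds H1. The charges drawn on the metal and on its ring cancel, and the complex is neutral. Now the other molecule: a lactone ring whose quaternary carbon bears an acetyl group, with C3 bonded to O2, and a chain carrying a further ketone; the same ring also holds an acetoxy group and a methyl group. The drawing shows a transfer of two hydrogens, one from iridium and one from nitrogen, to a carbonyl group. As drawn, C3-H7 and O2-H1 form, and Ir7-H7 and N1-H1 break. C3 and its methyl group end up in a secondary alcohol, and the metal keeps its carbon ring and both nitrogens. Some things stay open on the board. Do the partners drift apart once the alcohol forms? How far has each hydrogen left its donor at the saddle? Does the metal tighten its hold on the nitrogens along the way? And what does the whole passage cost? The two molecules make up one complex at the start and at the end. We follow H7 first. In the reactant form Ir7-H7 is 1.60 Å, at the saddle point 1.97 Å. C3-H7 is 1.27 Å at the saddle point and 1.10 Å in the product form. Then we take H1. In the reactant form N1-H1 is 1.02 Å, at the transition state 1.08 Å. No length is given for O2-H1 at the saddle, where the method is less sure. In the product form O2-H1 reads 0.99 Å. Next come C3 and O2 themselves. At the saddle point O2-C3 measures 1.31 Å; it is 1.22 Å in the reactant form and 1.42 Å in the product form. We turn to the angles along both paths. At the saddle point the angle Ir7-H7-C3 comes to 141°. The angle N1-H1-O2 measures 160° at the saddle. Last, we read the metal and its nitrogens. Ir7-N1 goes from 2.15 Å in the reactant form to 2.13 Å in the transition state and to 1.99 Å in the product form. Ir7-N6 reads 2.10 Å in the transition state, against 2.15 Å in the reactant form and 2.01 Å in the product form. Now we go to the energies. OrbMol v2 approximates ωB97M-V/def2-TZVPD, and a small network taught at this level on like steps corrected its electronic energies. The electronic energies contain no zero-point energy, while a hydrogen moves in this step. Counting starts at the starting form, in gas-phase electronic energy. The step passes over a saddle point 19.4 kcal/mol above the start. The start is one located arrangement of the partners, in one conformer, which need not be the lowest. The end lies 1.5 kcal/mol above the start, and from there we face a return barrier of 17.9 kcal/mol.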